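Our board carries one drawing: `C[N:1]=[N+:6]=[N-:4].C[C:2]#[C:8]C(F)F>>C[n:1]1[n:6][n:4][c:8](C(F)F)[c:2]1C`. The forecaster thought at once of the difluoromethyl group on C8. The step drawn here, read from left to right, is a 1,3-dipolar cycloaddition of an azide to an alkyne. Partner A is `C[N:1]=[N+:6]=[N-:4]`, which bears N1, N4 and N6, and partner B is `C[C:2]#[C:8]C(F)F`, which bears C2 and C8.

Let us read the drawing atom by atom before we go on. N1 carries a methyl group, N6 stands in the middle of the nitrogen chain, and N4 is its bare end. On the other partner, C2 carries a methyl group and C8 carries the difluoromethyl group, with a triple bond between them. N1-C2 and N4-C8 are the two bonds that form, and the five atoms N1, N6, N4, C8 and C2 end up in one ring. The drawn product keeps a methyl group on N1 and on C2, and the difluoromethyl group stays on C8.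

We retrace that first thought on the board. The forecaster reasoned that the two fluorines would lower the empty orbital of the alkyne. It argued that this would sharpen the match with the filled orbital of the azide. The forecaster expected this to trim the barrier. It assumed that the climb would be counted from a weakly bound complex of the two partners. The forecaster guessed a barrier for the thermal reaction somewhat reduced by the fluorinated group.

The distances at the saddle point come next on the board. The forecaster expected the two forming bonds to differ from each other, though mildly. It reasoned that the methyl groups on N1 and C2 would set that end apart from the other. It argued that the substituted nitrogen N1 would form its bond at a shorter distance than the terminal N4. It reasoned that the withdrawing group on C8 would pull electron density toward that carbon and stretch N4-C8 slightly further. The forecaster expected N4-C8 to be the longer of the two forming bonds.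

One question remained for the forecaster, the look of the transition state. The forecaster pictured both forming bonds still stretched past their final lengths yet clearly interacting, and it judged the transition state to be central.

Now we turn to the calculation, and we take the questions one at a time: surroundings, height, distances, bond orders. The setting, unless another is named: electronic energy, ωB97M-V/def2-TZVP//B3LYP-D3(BJ)/def2-SVP, the gas phase, with a barrier measured from the complex of the two partners. The path runs in one stage.

The surroundings of the molecules come first. At B3LYP-D3(BJ)/def2-SVP, in electronic energy, a conductor-like polarizable continuum model of toluene in place of the gas phase moves the barrier, counted from the complex of the two partners, by 0.3 kcal/mol: the two values count as about the same. Next comes a second continuum. At B3LYP-D3(BJ)/def2-SVP, in electronic energy, a conductor-like polarizable continuum model of acetonitrile in place of the gas phase moves the barrier, counted from the complex of the two partners, by 0.7 kcal/mol: the two values count as about the same.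

How high is the climb itself? With the saddle point and the minima on both sides kept as optimised at B3LYP-D3(BJ)/def2-SVP, the barrier in electronic energy above the complex of the two partners in the gas phase comes to 20.8 kcal/mol at B3LYP-D3(BJ)/def2-SVP, 20.2 kcal/mol at B3LYP-D3(BJ)/6-31G(d), 26.3 kcal/mol at M06-2X/def2-TZVP, 25.6 kcal/mol at ωB97X-D/def2-TZVP and 23.9 kcal/mol at ωB97M-V/def2-TZVP. The blind forecast of 26.0 kcal/mol for the barrier in electronic energy above the complex of the two partners at ωB97M-V/def2-TZVP//B3LYP-D3(BJ)/def2-SVP in the gas phase came out 2.1 kcal/mol too high. The step as a whole comes with a reaction energy of -73.9 kcal/mol at ωB97M-V/def2-TZVP//B3LYP-D3(BJ)/def2-SVP in the gas phase, in electronic energy, between the minima at the two ends of the path.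

We begin the distances at the pair of atoms that carry the methyl groups. The optimised structure has N1-C2 measuring 2.23 Å at the transition state. The forecast of 2.20 Å for N1-C2 came out 0.03 Å too short, which counts as a hit. For the second pair of atoms we read N4-C8 measuring 2.16 Å. The forecast of 2.28 Å for N4-C8 came out 0.12 Å too long, which counts as a hit. But the guess that N4-C8 would be the longer forming bond does not hold: it is shorter than N1-C2. For scale, the closed ring has N1-C2 measuring 1.36 Å at the product end of the path and N4-C8 measuring 1.36 Å.

Distances alone leave us with one question open, so we bring in the electrons. Charges are IAO charges and bond orders are Wiberg bond orders in the IAO basis, at B3LYP-D3(BJ)/def2-SVP. The saddle point shows a bond order of 0.25 for N1-C2 at the transition state and a bond order of 0.29 for N4-C8. The old skeleton of the two partners shows a bond order of 1.48 for N1-N6, a bond order of 2.11 for N6-N4 and a bond order of 2.47 for C2-C8. N1-C2 has covered 20% of the way to its product bond order, and N4-C8 has covered 22% of the way to its product bond order. The two forming bonds have made 21% of their change in bond order on average. The blind forecast that the transition state would be central does not hold: the transition state is early.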